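`[H]/N=[C:4](\C)[N:8](O)[C:3](C)=[O:5]`

Methyl groups sit on both C3 and C4 and a hydroxyl group sits on N8 in the step `[H]/N=[C:4](\C)[N:8](O)[C:3](C)=[O:5]>>[H]/N=[C:4](\C)[O:5]/[C:3](C)=[N:8]/O`. A carbon-oxygen bond forms, a carbon-nitrogen bond breaks, a carbon-nitrogen single bond becomes a double bond and a carbon-oxygen double bond becomes a single bond: this step and the other members of its class, steps that start from one molecule, taken from two public data sets and computed anew, share this pattern of bonds. Membership goes by the changing bonds and by which of them share an atom, not by what else the molecule bears; the largest member has 10 non-hydrogen atoms. The reactant is one open-chain molecule with N8 at its centre, single-bonded to C3, to C4 and to the hydroxyl oxygen. C3 is a carbonyl carbon, double-bonded to O5, and with its methyl group it makes an acetyl group on N8. C4 is double-bonded to a second nitrogen, which bears one hydrogen. O5 is drawn three bonds away from C4, through C3 and N8. C4-O5 forms and C4-N8 breaks. C3-N8 rises to a double bond and C3-O5 drops to a single bond. At the saddle point C3, C4, O5 and N8 form a ring of four atoms. The product is open-chain again: O5 now bridges C3 and C4, C4 bears O5 where it bore N8, and N8 carries just the hydroxyl group and C3. Geometries from B3LYP-D3(BJ)/def2-SVP; on them electronic energies in the gas phase, barriers from the minimum at the reactant end of the path. At M06-2X/def2-TZVP this step's barrier is 59.8 kcal/mol, at ωB97M-V/def2-TZVP 57.1 kcal/mol: a move by -2.7 kcal/mol. Among the 122 steps of its class computed alike the median move is -2.3 kcal/mol; between -3.6 kcal/mol and -1.6 kcal/mol lie eight of ten: this step lies inside that span. Take the barrier at M06-2X/def2-TZVP of a next step computed alike and add the median of its class; the barrier at ωB97M-V/def2-TZVP should lie within 1.3 kcal/mol of that: it held in eight of ten or more of these steps. This step itself: 59.8 kcal/mol at M06-2X/def2-TZVP against 57.1 kcal/mol at ωB97M-V/def2-TZVP, 2.7 kcal/mol apart; with the median added 57.5 kcal/mol, 0.4 kcal/mol apart: within the allowance. This step is itself among the 122 steps counted.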